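`CS[C:6]1=[CH:3][C@H:10]2[CH:7]=[CH:9][C@:4]1(C)[C:11](=O)[O:8]2>>CS[c:6]1[c:4](C)[cH:9][cH:7][cH:10][cH:3]1.O=[C:11]=[O:8]`

`CS[C:6]1=[CH:3][C@@H:10]2[O:8][C:11](=O)[C@@:4]1(C(F)(F)F)[CH:9]=[CH:7]2>>O=[C:11]=[O:8].CS[c:6]1[c:4](C(F)(F)F)[cH:9][cH:7][cH:10][cH:3]1`

The pair shown is made of two reactions of a single class: from left to right as drawn, a retro-Diels-Alder loss of carbon dioxide from the bicyclic adduct of a 2-pyrone and an alkyne each time.

The single change between the two structures is the group on C4: a methyl group in the methyl member, a trifluoromethyl group in the trifluoromethyl member. On the left-hand side of each reaction stands one bicyclic molecule. Its six-membered carbocycle runs C6, C3, C10, C7, C9, C4, with double bonds C6-C3 and C9-C7 and a methylthio group on C6; the bridgehead atoms C4 and C10 are linked through a bridge of the carbonyl carbon C11 and the ring oxygen O8. On the right-hand side stand two molecules: carbon dioxide, built from C11, O8 and the carbonyl oxygen, and a substituted benzene whose ring consists of the six carbocycle atoms. Two bonds break, C4-C11 and C10-O8, and the right-hand side contains no pair of bonded atoms that is absent on the left. O8-C11 rises to a double bond. Within the ring, C4-C9, C4-C6, C7-C10 and C10-C3 gain double-bond character, while C6-C3 and C9-C7, drawn double on the left, become bonds of the benzene ring. In both members the changed group sits directly on C4, an atom whose bonds change: on the left C4 carries C11 as well, and on the right the group stands on the ring carbon next to C6, which bears the methylthio group.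

The reaction energies compared are electronic ones, for the gas phase; reaction energies are ranked with their signs, the more negative being the lower, and not ranked at 1.0 kcal/mol or less apart; the four numbers rest on the structures optimised at B3LYP-D3(BJ)/def2-SVP; either member's reaction energy is a difference between the separate, relaxed molecules of the two sides: right-hand side less left-hand side. The reaction energies at B3LYP-D3(BJ)/def2-SVP are -45.5 kcal/mol (the methyl member) and -47.6 kcal/mol (the trifluoromethyl member): a difference of 2.1 kcal/mol, and the trifluoromethyl member lies lower. At B3LYP-D3(BJ)/def2-TZVP, -51.0 kcal/mol is computed as the reaction energy of the methyl member, -54.1 kcal/mol as that of the trifluoromethyl member, so that the trifluoromethyl member lies 3.1 kcal/mol lower. Run the trifluoromethyl member's reaction forwards and the methyl member's backwards, on paper: the energy of that exchange is the trifluoromethyl member's reaction energy less the methyl member's. Between B3LYP-D3(BJ)/def2-SVP and B3LYP-D3(BJ)/def2-TZVP the shifts in reaction energy are -5.5 kcal/mol for the methyl member, -6.5 kcal/mol for the trifluoromethyl member; the difference was -2.1 kcal/mol and becomes -3.1 kcal/mol: a change of 1.0 kcal/mol. The count for this class covers 326 pairs built from 245 reactions: the median sizes are 5.4 kcal/mol for the shift of a reaction energy and 0.3 kcal/mol for the change of a difference; in eight pairs out of ten the change stays at 0.5 kcal/mol or less; a lower member is named at B3LYP-D3(BJ)/def2-SVP in 247 pairs; at B3LYP-D3(BJ)/def2-TZVP that member stays lower in 228, gives way in none, and the call is too close in 19; this pair was itself counted. Looking ahead to the next pair of this class, the difference at B3LYP-D3(BJ)/def2-TZVP can be put equal to the one at B3LYP-D3(BJ)/def2-SVP, a rule that is off by 0.5 kcal/mol or less eight times out of ten; in 228 of the 247 ranked pairs the lower member stays the same; one reaction energy alone shifts by 5.4 kcal/mol in the median, at least double the 0.3 kcal/mol of a difference; agreement between the two settings is counted; the accuracy of either level is a separate matter. The rule, applied to this pair, misses by 1.0 kcal/mol, outside the 0.5 kcal/mol allowed; the ranking is the same both times: the trifluoromethyl member lies lower at B3LYP-D3(BJ)/def2-SVP and at B3LYP-D3(BJ)/def2-TZVP.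

How often such an estimate holds was counted on some computed cases of the class; for further cases it may hold less often.

On the same geometries the more reliable ωB97M-V/def2-TZVP gives reaction energies of -41.5 kcal/mol for the methyl member and -44.0 kcal/mol for the trifluoromethyl member.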